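Notes to self on `C#[C:9][O:3]C(C)(C)C.[O:6]=[CH2:2]>>C#[C:9][O:6][CH2:2][O:3]C(C)(C)C`. The forecaster thought at once of a four-centre insertion, with formaldehyde wedging itself into the carbon-oxygen bond of the alkynyl ether.

What the drawings give before any reasoning. The reactants are `C#[C:9][O:3]C(C)(C)C` and `[CH2:2]=[O:6]`, and the product is the single molecule `C#[C:9][O:6][CH2:2][O:3]C(C)(C)C`. In the reactant ether, O3 carries the tert-butyl group and is bonded to the alkyne carbon C9. In the product the methylene carbon C2 sits between O3 and O6, and O6 is the oxygen bonded to C9. Two bonds are made, C2-O3 forms and O6-C9 forms, while O3-C9 breaks. The carbonyl bond C2-O6 drops to a single bond. The reacting atoms C2, O3, C9 and O6 make a ring of four atoms at the transition state.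

Now the forecaster's chain of thought. The forecaster reasoned that the lone pairs on O3 should make it a nucleophile toward C2. It reasoned that O6 would swing over to C9, which it thought to be the electron-poor alkyne carbon. The forecaster judged that a four-centre exchange of this kind should be orbitally awkward and costly. It expected that cost to be softened by the donor character of O3 and by a polar, push-pull distribution of charge in the transition state. On geometry, the forecaster argued that C2 would need only partial pyramidalisation, so that C2-O3 should still be long at the saddle point. It thought that O3-C9 would be a short bond in the reactant, being a bond to an sp carbon, and that it should be clearly stretched at the saddle point. The forecaster concluded that bond making and bond breaking would both be partly done, so that the transition state should be central.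

Then the calculation, geometry to begin with. The saddle point shows lengths of 1.62 Å for C2-O3 and 1.69 Å for O6-C9 and 1.47 Å for O3-C9 at the transition state. For the bookkeeping of bonding, charges are IAO charges and bond orders are Wiberg bond orders in the IAO basis, at B3LYP-D3(BJ)/def2-SVP on the data set's geometries. The calculation gives a C2-O3 bond order of 0.66 at the transition state, an O6-C9 bond order of 0.54 and an O3-C9 bond order of 0.81. The former carbonyl bond shows a C2-O6 bond order of 1.18. As shares of each bond's own change: C2-O3 has made 63% of its change in bond order, O6-C9 has made 47% of its change in bond order, and O3-C9 has made 31% of its change in bond order. Averaged over them, on average the three forming and breaking bonds stand at 47% of their change in bond order. The calculation also gives a synchronicity of 0.83 at the transition state. On the polar picture, the charges come out as O3 with a charge of -0.21 e at the transition state and C2 with a charge of 0.17 e. The other two ring atoms are O6 with a charge of -0.46 e and C9 with a charge of 0.18 e.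

Energies next, and the convention has to be pinned down for my later self: barriers are counted from the separate reactants, each as the data set optimised it on its own; unless something else is named they are given in electronic energy, in the gas phase, at B3LYP-D3/TZVP. The RGD1 data set gives the energies, at B3LYP-D3/TZVP; ours, on the set's geometries, are the bond orders and charges, at B3LYP-D3(BJ)/def2-SVP; the set assigned the saddle point to this reaction with a trained classifier, and it reports no path followed from it at a DFT level. For the forward step the calculation gives a 56.0 kcal/mol barrier in electronic energy at B3LYP-D3/TZVP in the gas phase (above the separate reactants, each as the data set optimised it on its own). Between the two sides it gives a -10.5 kcal/mol reaction energy in electronic energy at B3LYP-D3/TZVP in the gas phase (between the molecules of the two sides, each as the data set optimised it on its own). For the way back it gives a reverse barrier in electronic energy at B3LYP-D3/TZVP in the gas phase (above the product as the data set optimised it on its own) that comes to 66.4 kcal/mol.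

Item by item against the forecast. On the barrier: the blind forecast of 34.0 kcal/mol for the barrier in electronic energy at B3LYP-D3/TZVP in the gas phase (above the separate reactants, each as the data set optimised it on its own) lies 22.0 kcal/mol under the calculated value. On the forming bond to the ether oxygen: the blind forecast of 1.95 Å for C2-O3 at the transition state is 0.33 Å longer than the calculated value. On the breaking bond: the forecast of 1.75 Å for O3-C9 is 0.28 Å longer than the calculated value. On the position of the saddle point: the blind forecast that the transition state would be central holds: the saddle point is central.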